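Notes on this one, for later. The forecaster could see the structures, the bonds that change and the medium; it could see no number from the calculation, neither an energy nor a length.

The step as drawn: `n1c(C(C)C)cc(-c2c(O)ccc(c2)N2[CH2:3][C@@H:8]([O:9][C:4](C)=[O:2])[C@@H](O)C2)nc1N>>[O:9]=[C:4]([OH:2])C.[CH:8]1[C@H](CN([CH:3]=1)c1cc(-c2nc(N)nc(c2)C(C)C)c(cc1)O)O`

Read left to right, the step is a loss of acetic acid from an acetate.

Reading the drawing: the reactant has a five-membered ring with one nitrogen, and that nitrogen carries an aryl group. C8 in the ring bears the acetate through O9. C4 is the acetate's carbonyl carbon, and O2 is its carbonyl oxygen. C3 is the ring neighbour of C8, bonded to the ring nitrogen and to H3. A hydroxyl group stands on the ring carbon on the other side of C8. Two bonds break and one forms: O9-C8 and C3-H3 break, and O2-H3 forms. Between the two sides, C8-C3 rises to a double bond, C4-O9 becomes a double bond and C4-O2 becomes a single bond.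

The forecaster pictured one cyclic step with the bonds changing unevenly. It reasoned that O2 would reach over and take H3 from C3 as O9-C8 broke. It expected O9-C8 to be well stretched, with a partial positive charge on C8. The forecaster argued that a partial negative charge on the departing acetate would make O2 basic enough to pull the proton. The forecaster reasoned that simple secondary acetates would need very high temperatures in the gas phase, and that several features here should lower the barrier somewhat. It thought that C8, as a secondary centre, would support cationic character. The forecaster judged that the five-membered ring would hold H3 and the acetate nearly eclipsed, so the syn arrangement should cost little. It reasoned that the lone pair of the ring nitrogen would weaken C3-H3 and begin to conjugate with the forming double bond. The forecaster expected the aryl group on nitrogen to keep this effect moderate. It thought the neighbouring hydroxyl group would mildly destabilise positive charge at C8. It guessed a value for the barrier and one length each for O9-C8 and C3-H3.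

Behind both geometries and energies stands OrbMol v2 (a neural network potential). The potential imitates ωB97M-V/def2-TZVPD. A small network trained on similar steps at the potential's target DFT level corrected each electronic energy.

Counting starts at the reactant-side minimum, in gas-phase free energy (low modes treated after Grimme, at 298 K and 1 atm).

Height comes up for checking here. The step comes to a barrier of 44.2 kcal/mol. The barrier comes from one starting conformer.

The blind guess of 40.5 kcal/mol for the barrier lies 3.7 kcal/mol under the calculated value.

For the overall step the computation shows a reaction energy of -0.1 kcal/mol from the first minimum to the last, the products lying together as one complex.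

Now the bonds. Bond orders are of Wiberg's kind, from GFN2-xTB.

The new bond to H3 shows O2-H3 at 1.35 Å in the transition structure and an O2-H3 bond order of 0.33. Beside that stands O2-H3 at 0.98 Å at the path's end.

The two bonds at C4 carry a C4-O2 bond order of 1.44 in the transition state and a C4-O9 bond order of 1.46. In the ring, the computed structure has a C8-C3 bond order of 1.36.

Next the leaving oxygen. Here the computation yields an O9-C8 bond order of 0.26. Its two lengths are O9-C8 at 1.44 Å at the reactant end of the path and O9-C8 at 2.06 Å at the transition state.

The guess of 2.15 Å for O9-C8 is 0.09 Å longer than the calculated value.

Then the hydrogen on C3. This bond has a C3-H3 bond order of 0.48. Side by side, the two structures give a C3-H3 separation of 1.09 Å in the path's first minimum and C3-H3 at 1.29 Å at the saddle.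

The guess of 1.32 Å for C3-H3 is 0.03 Å longer than the calculated value. Not drawn is a hydrogen bond at all three points, from a hydroxyl hydrogen to O9. Thermal terms come from the potential without the correction.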